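`C[C:2](=O)[N:7](C)N[C:1](O)=[O:4]`

A: N7-C1 and C2-O4 are the new bonds, N7-C2 breaks, and C1-O4 drops to a single bond. That is everything the step asks of `C[C:2](=O)[N:7](C)N[C:1](O)=[O:4]` on its way to `C[C:2](=O)[O:4][C:1]1(O)N[N:7]1C`.

B: Read it out for me in groups.

A: The acetyl carbon C2 leaves the methylated nitrogen N7 and ends up on O4, which starts as the carbonyl oxygen of the carbamic acid group. N7 then binds to C1. C1 already carries the other nitrogen, and that nitrogen is joined to N7, so the product holds a three-membered ring of C1 and the two nitrogens. C1 keeps its hydroxyl group and now bears an acetate as well.

B: And at the saddle point?

A: There the reacting atoms C1, O4, C2 and N7 form a ring of four atoms. The saddle point and the minima on both sides were optimised at B3LYP-D3(BJ)/def2-SVP; every other level is a single point on those geometries.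

B: Then my questions are plain. How high is the barrier, and how does the number move when the level changes? Which convention do you use?

A: For all energies, what follows is electronic energy at B3LYP-D3(BJ)/def2-SVP in the gas phase wherever nothing else is named, with each barrier counted from the minimum at the reactant end of the path.

B: Begin with the dispersion term, keeping everything else as it is.

A: At B3LYP-D3(BJ)/def2-SVP, in electronic energy, the D3(BJ) dispersion term moves the barrier, counted from the minimum at the reactant end of the path, by 0.3 kcal/mol, which counts as about the same.

B: What do the two remaining levels do to the barrier?

A: For one of them, in electronic energy in the gas phase, the change from B3LYP-D3(BJ)/def2-SVP to M06-2X/def2-TZVP//B3LYP-D3(BJ)/def2-SVP lowers the barrier, counted from the minimum at the reactant end of the path, by 3.3 kcal/mol.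

B: And the second of the two?

A: Here, in electronic energy in the gas phase, the change from B3LYP-D3(BJ)/def2-SVP to ωB97M-V/def2-TZVP//B3LYP-D3(BJ)/def2-SVP lowers the barrier, counted from the minimum at the reactant end of the path, by 3.6 kcal/mol.

B: Those are the shifts. What are the barriers themselves, in the same order of levels?

A: As the calculation has it, on the geometries optimised at B3LYP-D3(BJ)/def2-SVP, the saddle point's and those of the minima on both sides, the barrier in electronic energy above the minimum at the reactant end of the path in the gas phase comes to 73.2 kcal/mol at B3LYP-D3(BJ)/def2-SVP, 73.4 kcal/mol at B3LYP/def2-SVP, 69.9 kcal/mol at M06-2X/def2-TZVP and 69.5 kcal/mol at ωB97M-V/def2-TZVP.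

B: What of the product end of the path? Where does the ring compound lie at the geometry's own level?

A: The two minima are separated by a reaction energy of 48.1 kcal/mol in electronic energy between the minima at the two ends of the path at B3LYP-D3(BJ)/def2-SVP in the gas phase.

B: Take away the dispersion term.

A: That leaves a reaction energy of 46.6 kcal/mol in electronic energy between the minima at the two ends of the path at B3LYP/def2-SVP//B3LYP-D3(BJ)/def2-SVP in the gas phase.

B: And the remaining two levels?

A: One single point yields a reaction energy of 41.6 kcal/mol in electronic energy between the minima at the two ends of the path at M06-2X/def2-TZVP//B3LYP-D3(BJ)/def2-SVP in the gas phase.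

B: The other?

A: It comes out as a reaction energy of 43.0 kcal/mol in electronic energy between the minima at the two ends of the path at ωB97M-V/def2-TZVP//B3LYP-D3(BJ)/def2-SVP in the gas phase.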